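The groups at the reacting atoms can be read straight from the drawing: `C[C@H:8]([C:6](CC#N)=[O:2])[Si:3](C)(C)C>>C/[CH:8]=[C:6](\CC#N)[O:2][Si:3](C)(C)C`. The step drawn here, read from left to right, is a 1,3-shift of a silyl group from carbon to oxygen. The reactant is a ketone. Its carbonyl carbon, C6, is double-bonded to O2 and carries a cyanomethyl group, a methylene unit that ends in the cyano group. The other neighbour of C6 is C8, a stereocentre as drawn, which holds four different substituents: C6, a methyl group, a hydrogen and the silicon atom Si3. Si3 in turn bears three methyl groups, and with these it forms a trimethylsilyl group. Si3 and O2 share no bond in the reactant; they stand at the two ends of a chain of four atoms, Si3, C8, C6, O2, joined by three bonds. All the bonds that change lie among these four atoms. The Si3-C8 bond breaks and the new Si3-O2 bond forms. C8-C6 rises to a double bond, and C6-O2 drops to a single bond. The cyanomethyl group, the methyl group and hydrogen on C8, and the three methyl groups on Si3 take no part in these changes: each stays on the atom that bears it in the reactant. The product is a silyl enol ether. O2 now bears the trimethylsilyl group and links it to C6, C8 bears a methyl group and a hydrogen and is no longer a stereocentre, and the new double bond C8-C6 is drawn with a defined geometry, the methyl group on C8 and the cyanomethyl group on C6 on the same side. The geometries come from B3LYP-D3(BJ)/def2-SVP; the barriers, electronic energies in the gas phase, count from the reactant at its lowest located minimum. Between B3LYP-D3(BJ)/def2-SVP and ωB97M-V/def2-TZVP this step's barrier moves by -3.0 kcal/mol: from 34.9 kcal/mol to 31.9 kcal/mol. Among the 83 steps of its class computed alike the median move is -3.5 kcal/mol; between -4.1 kcal/mol and -2.8 kcal/mol lie eight of ten: this step lies inside that span. The barrier at B3LYP-D3(BJ)/def2-SVP with the class's median added came within 0.7 kcal/mol of the barrier at ωB97M-V/def2-TZVP in eight of ten or more of these steps: allow for as much on a next step of the class. This step's own sum, 31.4 kcal/mol, misses its barrier at ωB97M-V/def2-TZVP by 0.5 kcal/mol: within the allowance; without the median added the miss is 3.0 kcal/mol; this step is itself among the 83 steps counted.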